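Reading the drawing, I look at what sits on the reacting carbons: `C1C[C:3](=[CH2:8])[C:6]1=[CH2:2].CN(C)C(=O)[C:4]#[CH:7]>>CN(C)C(=O)[C:4]1=[CH:7][CH2:2][C:6]2=[C:3](CC2)[CH2:8]1`. On the alkyne, C4 carries the dimethylamide group through its carbonyl carbon, and C7 at the other end carries a hydrogen. In the other partner, C3 and C6 are neighbouring carbons of a four-membered ring, and each holds a methylene end outside that ring: C8 on C3, C2 on C6. These two methylene ends are the carbons that reach the alkyne. C2-C7 forms and C8-C4 forms, so a new six-membered ring closes on the four-membered ring, and the amide ends up on ring carbon C4, beside C8. C6-C3 rises to a double bond, while C2-C6 and C3-C8 each drop to a single bond. C7-C4, a triple bond on the left, is drawn double on the right.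

The step drawn here, read from left to right, is a Diels-Alder reaction with an alkyne as the dienophile. Turning an acyl group about its bond to the alkyne carbon can give more than one saddle point, and this record holds one, so its barrier is not shown to be the lowest; a check of eight reactions of amide, aldehyde, trifluoromethyl ketone and diester alkynes (b3lyp-d3bj with def2-svp, up to five starts each) found two to four, the two lowest about the same in height on six, close on two.

The saddle point has the reacting atoms in a ring of six atoms. It was optimised, along with the minima on both sides, at B3LYP-D3(BJ)/def2-SVP. Two things are open for anyone weighing this coupling. How high is the climb to that saddle point, and how far does the figure differ when those structures are scored at other levels?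

What follows is electronic energy at B3LYP-D3(BJ)/def2-SVP in the gas phase, with each barrier counted from the separated molecules, wherever nothing else is named. The climb comes out as a 12.7 kcal/mol barrier at B3LYP-D3(BJ)/def2-SVP in the gas phase, in electronic energy, above the separated molecules. Between the two sides of the drawing, the calculation has a reaction energy of -63.9 kcal/mol at B3LYP-D3(BJ)/def2-SVP in the gas phase, in electronic energy, between the separate, relaxed molecules of the two sides.

Single points on those structures put the saddle point at a 10.9 kcal/mol barrier at PBE0-D3(BJ)/def2-SVP//B3LYP-D3(BJ)/def2-SVP in the gas phase, in electronic energy, above the separated molecules. Set against B3LYP-D3(BJ)/def2-SVP, PBE0-D3(BJ)/def2-SVP//B3LYP-D3(BJ)/def2-SVP lowers the barrier, counted from the separated molecules, by 1.8 kcal/mol; both barriers are in electronic energy in the gas phase. For the two sides of the drawing, this scoring gives a reaction energy of -75.0 kcal/mol at PBE0-D3(BJ)/def2-SVP//B3LYP-D3(BJ)/def2-SVP in the gas phase, in electronic energy, between the separate, relaxed molecules of the two sides.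

One further set of single points remains. What does the saddle point come to there? The answer is an 18.9 kcal/mol barrier at ωB97X-D/6-311+G(d,p)//B3LYP-D3(BJ)/def2-SVP in the gas phase, in electronic energy, above the separated molecules. For the two sides of the drawing, the entry is a reaction energy of -63.6 kcal/mol at ωB97X-D/6-311+G(d,p)//B3LYP-D3(BJ)/def2-SVP in the gas phase, in electronic energy, between the separate, relaxed molecules of the two sides. Finally, set against B3LYP-D3(BJ)/def2-SVP, ωB97X-D/6-311+G(d,p)//B3LYP-D3(BJ)/def2-SVP raises the barrier, counted from the separated molecules, by 6.2 kcal/mol; both barriers are in electronic energy in the gas phase.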